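`C/[N:4]=[CH:1]/[O:8][C:5](=O)c1ccc(C(F)(F)F)cc1`

N4-C5 has to be made and O8-C5 has to be broken in `C/[N:4]=[CH:1]/[O:8][C:5](=O)c1ccc(C(F)(F)F)cc1>>C[N:4]([CH:1]=[O:8])[C:5](=O)c1ccc(C(F)(F)F)cc1`. The step drawn here, read from left to right, is a Mumm rearrangement.

What does the reactant hold? One molecule carries every reacting atom. N4 bears a methyl group and is joined by a double bond to C1. C1 bears one hydrogen and is joined by a single bond to O8. O8 is the link to C5, a carbonyl carbon that bears its own doubly bonded oxygen and a benzene ring. On that ring, a trifluoromethyl group stands para to the ring carbon joined to C5.

Where do the reacting atoms lie relative to each other? They form a chain that runs N4, C1, O8, C5, and the two ends of this chain are the atoms that become bonded. The methyl group, the hydrogen on C1, the carbonyl oxygen on C5, the benzene ring and the trifluoromethyl group stand outside the list of changing bonds.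

What happens between C1 and its two neighbours? C1-O8 rises to a double bond. C1-N4 drops to a single bond. Across the step, then, one bond forms, one breaks, and two change their order.

What is new in the product? N4 now bears three carbons: the methyl carbon, C1 and C5. C1 is a formyl carbon, with O8 as its carbonyl oxygen, and C5 is bonded to N4. The product is an imide, its nitrogen carrying two carbonyl groups.

Gas phase, electronic energies, barriers from the reactant at its lowest located minimum; the geometries come from B3LYP-D3(BJ)/def2-SVP. -2.8 kcal/mol: by so much this step's barrier moves from M06-2X/def2-TZVP, 27.0 kcal/mol, to ωB97M-V/def2-TZVP, 24.2 kcal/mol. The class's own record, 52 steps computed alike: a median move of -2.5 kcal/mol, eight of ten from -2.9 kcal/mol to -2.1 kcal/mol: this step lies inside that span. For a next step of this class computed alike: add the class's median to the barrier at M06-2X/def2-TZVP and allow for 0.4 kcal/mol: in eight of ten or more of these steps the sum lay that near the barrier at ωB97M-V/def2-TZVP. This step's own sum, 24.5 kcal/mol, misses its barrier at ωB97M-V/def2-TZVP by 0.3 kcal/mol: within the allowance; without the median added the miss is 2.8 kcal/mol; this step is one of the 52 steps counted.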